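`[cH:5]1cc(c[c:2]([c:7]1-[c:9]1[c:6]2[cH:3]ccc(C(F)(F)F)c2n(C(C)C)[n:1]1)[CH3:4])O`
`c1c(ccc2nc(sc21)Sc1n[n:12][c:11]([n:10]1[CH3:17])-[c:13]1[cH:15]cc(Cl)c[c:14]1Cl)Cl`

A five-membered pyrazole ring, fused to a benzene ring as an indazole, is joined through the single bond C7-C9 to a phenol ring in `[cH:5]1cc(c[c:2]([c:7]1-[c:9]1[c:6]2[cH:3]ccc(C(F)(F)F)c2n(C(C)C)[n:1]1)[CH3:4])O`, molecule A. A five-membered triazole ring is joined through the single bond C11-C13 to a dichlorophenyl ring in `c1c(ccc2nc(sc21)Sc1n[n:12][c:11]([n:10]1[CH3:17])-[c:13]1[cH:15]cc(Cl)c[c:14]1Cl)Cl`, molecule B. In each the step is a rotation around the bond that joins two aromatic rings, by way of the flat form. Both axes link a five-membered ring to a six-membered ring, and each axis carries four ring neighbours. Geometries and energies rest on OrbMol v2 (a neural network potential). Next to the axis of molecule A, C6 belongs to a fused ring, N1 is bare, C2 bears a methyl group and C5 bears a hydrogen. Next to the axis of molecule B, N10 bears a methyl group, N12 is bare, C14 bears a chlorine and C15 bears a hydrogen. The two sets share a bare ring nitrogen and an aromatic hydrogen, and they part in the remaining pair of neighbours, where a chlorine atom appears only in molecule B and a fused ring only in molecule A. These molecules differ in more than the groups next to the axis. In molecule A, an isopropyl group sits on the ring nitrogen bonded to N1, a trifluoromethyl group sits on the benzene part of the indazole, and a hydroxyl group lies opposite C7 on the phenol ring. In molecule B, a second chlorine lies opposite C13, and a sulfur atom links the triazole carbon between N10 and the unlabelled nitrogen to a chlorinated benzothiazole. The path of molecule A is read first. Going through the plane brings C2 of molecule A past N1 and C5 past C6. The twist about C7-C9 of molecule A reads 0° at the saddle point, against about 50° at the start and about 50° at the end. The torsion C2-C7-C9-C6 of molecule A is 180° at the saddle point. At the transition state, where C2 of molecule A meets N1, H4···N1 is down to 2.50 Å. On the edge where C5 of molecule A faces C6, the closest contact at the saddle point is H5···H3 at 1.79 Å. The angle C7-C9-C6 of molecule A moves from 128° through 131° at the saddle to 127°. C7-C9 of molecule A moves from 1.47 Å through 1.48 Å at the transition state to 1.47 Å. The potential was fitted to ωB97M-V/def2-TZVPD. Molecule B follows the same kind of path past a different set of neighbours. Going through the plane brings N10 of molecule B past C15 and N12 past C14. The twist about C11-C13 of molecule B moves from about 65° through 1° at the transition state to about 60°. Each molecule has a single located transition state here, and more may exist. At the saddle point, where N10 of molecule B meets C15, H17···H15 is down to 2.00 Å. The measure is gas-phase electronic energy, from the starting minimum. The calculation gives a 4.4 kcal/mol barrier for molecule A and a climb of 9.9 kcal/mol to the saddle point for molecule B. Each barrier comes from one starting conformer only. The end of molecule A lies at 0.0 kcal/mol against the start, which counts as level. The end minus the start of molecule B is 0.5 kcal/mol, too little to call one the lower. Molecule A passes over a barrier 5.5 kcal/mol lower than that of molecule B.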